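In `C/[C:6](N)=[NH+:1]\[C-:5](C)C.O[CH3:9]>>C[CH:6](N)[NH:1][C:5](C)(C)[CH2:9]O`, C5-C9 and C6-H9 have to be made and C9-H9 has to be broken: how far does the barrier of this step move between two kinds of calculation, and what do I allow for on a next step of its class?

The bonds that change in this step: a carbon-carbon bond forms, a carbon-hydrogen bond forms, a carbon-hydrogen bond breaks and a carbon-nitrogen double bond becomes a single bond; the members of its class, steps that start from two molecules, drawn from a public data set and recomputed here, share this pattern. The class takes in which changing bonds share an atom and leaves out all else in a structure; in size the members go up to 10 non-hydrogen atoms.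

Let us read the drawing patiently, one molecule at a time. One partner, `C/[C:6](N)=[NH+:1]\[C-:5](C)C`, is neutral overall and carries two formal charges on neighbouring atoms: a plus on N1, which bears one hydrogen, and a minus on C5, which bears two methyl groups. N1 stands between C5 and C6, and a double bond joins it to C6. C6 also carries a methyl group and an amino group. The other partner, `O[CH3:9]`, is methanol: C9 is its carbon, with a hydroxyl group and three hydrogens, one of them H9. H9 leaves C9 and ends on C6, and C9 takes its new bond to C5. The product, `C[CH:6](N)[NH:1][C:5](C)(C)[CH2:9]O`, has no formal charges. C5 now bears C9, N1 and its two methyl groups; C6 bears the former H9, N1, the methyl group and the amino group; C9 is a methylene group that links C5 to the hydroxyl group.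

The geometries come from B3LYP-D3(BJ)/def2-SVP; the barriers, electronic energies in the gas phase, count from the separated molecules. The barrier of this step: 31.3 kcal/mol at B3LYP/def2-SVP; 23.6 kcal/mol at B3LYP-D3(BJ)/def2-SVP; the move, -7.7 kcal/mol. Its class, 78 steps computed alike, has a median of -5.6 kcal/mol for that change, with eight of ten from -7.5 kcal/mol to -4.2 kcal/mol: this step lies under the lower end of that span. The barrier at B3LYP-D3(BJ)/def2-SVP of a next step computed alike is estimated by its barrier at B3LYP/def2-SVP with the class's median added, give or take 1.9 kcal/mol: in the class itself that held for eight of ten or more of the steps. This step's own barriers, 31.3 kcal/mol at B3LYP/def2-SVP and 23.6 kcal/mol at B3LYP-D3(BJ)/def2-SVP, differ by 7.7 kcal/mol; with the median added the sum reads 25.7 kcal/mol and misses by 2.1 kcal/mol: outside the allowance. This step belongs to the 78 steps counted.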